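A: On seeing `CC[C@@H:8]([OH:7])[CH2:9][C:4]#[N:3]`, the forecaster thought of a single cyclic event. The hydroxyl hydrogen H7 sits on O7, and the cyano nitrogen N3 stands at the other end of a chain of six reacting atoms.

B: Take me through the bonds as drawn.

A: N3-H7 forms. O7-H7 breaks. C8-C9 breaks. C8-O7 rises to a double bond, C9-C4 gains double-bond character, and C4-N3 drops from a triple to a double bond. The products are `CCC=O` and `C=C=N`.

B: What did the forecaster make of the climb?

A: The forecaster reasoned that cutting a carbon-carbon single bond in this way should be demanding in itself. It thought the cyano nitrogen would accept a hydrogen poorly, since its lone pair was expected to point along the axis of the group. The forecaster argued that the cyano group would have to bend to reach H7. The forecaster judged the cumulated product to be high in energy, so the barrier should be high as well.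

B: And where on the path did it put the saddle point?

A: The forecaster reasoned that the reaction should cost energy overall. From that cost it inferred that the transition state would lie toward the product side.

B: What would that do to the geometry?

A: The forecaster expected the breaking carbon-carbon bond to be stretched already at the saddle point. It reasoned that the hydrogen should by then be closer to transferred than not, with the new bond to nitrogen still longer than a finished one.

B: Then the geometry from the calculation. Where do these bonds start and end?

A: The calculation gives a C8-C9 distance of 1.55 Å at the reactant end of the path and an O7-H7 distance of 0.97 Å. For the finished bond to nitrogen it gives an N3-H7 distance of 1.03 Å at the product end of the path.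

B: And in between?

A: The saddle point shows N3-H7 at 1.22 Å and O7-H7 at 1.30 Å and C8-C9 at 2.27 Å at the transition state.

B: Lengths are one gauge. What do the bond orders say?

A: A word on definitions: the bond orders are of Wiberg's kind, in the IAO basis and the charges are IAO charges, at B3LYP-D3(BJ)/def2-SVP. On that scale the calculation finds N3-H7 with a bond order of 0.49 at the transition state, and for the two breaking bonds the bond order of O7-H7 at the transition state, 0.36, and that of C8-C9, 0.35, are about the same.

B: How far along is the whole set of bonds?

A: On average the three forming and breaking bonds stand at 62% of their change in bond order at the transition state. For the two bonds to the hydrogen, at the transition state, O7-H7 and N3-H7 are about equally far along.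

B: Does anything split the event into parts?

A: Along the path the bonds change in one stage. The calculation also gives a synchronicity of 0.98 at the transition state.

B: Now the energies. What is the convention?

A: It is this: unless something else is named, an energy here is an electronic energy at ωB97M-V/def2-TZVP on geometries from B3LYP-D3(BJ)/def2-SVP in the gas phase, and a barrier is counted from the minimum at the reactant end of the path.

B: How high is the climb, then?

A: The calculation gives a 51.2 kcal/mol barrier in electronic energy above the minimum at the reactant end of the path at ωB97M-V/def2-TZVP//B3LYP-D3(BJ)/def2-SVP in the gas phase.

B: And what lies on the other side?

A: The two fragments come with a reaction energy of 34.1 kcal/mol in electronic energy between the minima at the two ends of the path at ωB97M-V/def2-TZVP//B3LYP-D3(BJ)/def2-SVP in the gas phase.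

B: Let us go through the guesses one at a time. The height?

A: On the height, the blind forecast of 50.0 kcal/mol for the barrier in electronic energy above the minimum at the reactant end of the path at ωB97M-V/def2-TZVP//B3LYP-D3(BJ)/def2-SVP in the gas phase came out 1.2 kcal/mol too low, which counts as a hit.

B: The place of the saddle point?

A: On that, the blind forecast that the transition state would be late holds: this is a late transition state.

B: The new bond to nitrogen?

A: For its length, the blind forecast of 1.30 Å for N3-H7 at the transition state came out 0.08 Å too long, which counts as a hit.

B: And the carbon-carbon bond?

A: There, the forecast of 2.10 Å for C8-C9 came out 0.17 Å too short.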